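Look at what sits on the reacting atoms in `C[C:2]#[N+:3][S-:7].C/[N:1]=[CH:4]/CCC#N>>C[C:2]1=[N:3][S:7][N:1](C)[C@H:4]1CCC#N`. On the left, C2 carries a methyl group and is triply bonded to N3, which holds the positive charge and carries S7 with the negative charge. In the other partner, N1 carries a methyl group and is double-bonded to C4, and C4 carries one hydrogen and a chain of two methylene groups ending in a cyano group. Two bonds form, C2-C4 and S7-N1, while C2-N3 drops to a double bond and C4-N1 drops to a single bond. The drawn product holds a five-membered ring.

As drawn, from left to right, this step is a 1,3-dipolar cycloaddition of a nitrile sulfide to an imine. This way round is one of two ways in which these two partners could add; calculation alone does not settle which way such partners take in an experiment.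

So how high is the barrier, and which number do you quote for it? How far does that number move with the kind of energy, the level and the medium?

Let us fix a convention: the level is ωB97M-V/def2-TZVP//B3LYP-D3(BJ)/def2-SVP in the gas phase, the energies are given in electronic energy and a barrier is counted from the separated molecules, unless something else is named. The saddle point then has a barrier that comes to 16.8 kcal/mol above the separated molecules, in electronic energy at ωB97M-V/def2-TZVP//B3LYP-D3(BJ)/def2-SVP in the gas phase.

Now bring in the vibrations. You find a barrier that comes to 18.0 kcal/mol above the separated molecules, in electronic energy with zero-point energy at ωB97M-V/def2-TZVP//B3LYP-D3(BJ)/def2-SVP in the gas phase. Next comes a barrier that comes to 17.2 kcal/mol above the separated molecules, in enthalpy at ωB97M-V/def2-TZVP//B3LYP-D3(BJ)/def2-SVP in the gas phase. The step to free energy gives a barrier that comes to 30.3 kcal/mol above the separated molecules, in free energy (harmonic, 1 atm) at ωB97M-V/def2-TZVP//B3LYP-D3(BJ)/def2-SVP in the gas phase.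

What about the soft vibrations? The treatment of low modes after Grimme places each vibration's entropy between that of a harmonic oscillator and that of a free rotor, nearer the rotor the softer the vibration, and leaves zero-point energy and enthalpy harmonic. With it you read a barrier that comes to 30.7 kcal/mol above the separated molecules, in free energy (low modes after Grimme, 1 atm) at ωB97M-V/def2-TZVP//B3LYP-D3(BJ)/def2-SVP in the gas phase.

Now turn to the other standard state. The harmonic treatment shows a barrier that comes to 28.4 kcal/mol above the separated molecules, in free energy (harmonic, 1 M) at ωB97M-V/def2-TZVP//B3LYP-D3(BJ)/def2-SVP in the gas phase. The treatment of low modes shows a barrier that comes to 28.8 kcal/mol above the separated molecules, in free energy (low modes after Grimme, 1 M) at ωB97M-V/def2-TZVP//B3LYP-D3(BJ)/def2-SVP in the gas phase.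

Next, keep the geometries and change the level. Side by side, the barrier in electronic energy above the separated molecules in the gas phase, always with the saddle point and the minima on both sides as optimised at B3LYP-D3(BJ)/def2-SVP, comes to 11.0 kcal/mol at B3LYP-D3(BJ)/def2-SVP, 22.9 kcal/mol at B3LYP/6-31G(d), 10.4 kcal/mol at PBE0-D3(BJ)/def2-SVP, 18.8 kcal/mol at ωB97X-D/def2-TZVP and 16.8 kcal/mol at ωB97M-V/def2-TZVP. Set each against the level of the geometry itself. For the first comparison, going from B3LYP-D3(BJ)/def2-SVP to B3LYP/6-31G(d)//B3LYP-D3(BJ)/def2-SVP, in electronic energy in the gas phase, raises the barrier, counted from the separated molecules, by 11.9 kcal/mol. For the second, going from B3LYP-D3(BJ)/def2-SVP to ωB97X-D/def2-TZVP//B3LYP-D3(BJ)/def2-SVP, in electronic energy in the gas phase, raises the barrier, counted from the separated molecules, by 7.8 kcal/mol. For the third, going from B3LYP-D3(BJ)/def2-SVP to PBE0-D3(BJ)/def2-SVP//B3LYP-D3(BJ)/def2-SVP, in electronic energy in the gas phase, moves the barrier, counted from the separated molecules, by 0.6 kcal/mol: the two values count as about the same.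

And the medium? With the first solvent, the barrier, counted from the separated molecules, rises by 6.2 kcal/mol on the way from the gas phase into a conductor-like polarizable continuum model of acetonitrile, at B3LYP-D3(BJ)/def2-SVP, in electronic energy. With its second model, the barrier, counted from the separated molecules, rises by 6.7 kcal/mol on the way from the gas phase into the SMD (solvation model based on density) continuum model of acetonitrile, at B3LYP-D3(BJ)/def2-SVP, in electronic energy. Now the other solvent: the barrier, counted from the separated molecules, rises by 3.2 kcal/mol on the way from the gas phase into a conductor-like polarizable continuum model of toluene, at B3LYP-D3(BJ)/def2-SVP, in electronic energy. In its second model, the barrier, counted from the separated molecules, rises by 4.6 kcal/mol on the way from the gas phase into the SMD (solvation model based on density) continuum model of toluene, at B3LYP-D3(BJ)/def2-SVP, in electronic energy.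

Where does the step lead? The step has a reaction energy that comes to -25.7 kcal/mol between the minima at the two ends of the path, in electronic energy at ωB97M-V/def2-TZVP//B3LYP-D3(BJ)/def2-SVP in the gas phase. It also has a reaction energy that comes to -15.4 kcal/mol between the minima at the two ends of the path, in electronic energy at B3LYP-D3(BJ)/def2-SVP in the gas phase.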